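The bonds to be made and broken stand in `Fc1ccc([N:4]=[N+:3]=[N-:9])cc1.CS[C:7]#[C:5]C>>CS[c:7]1[n:4](-c2ccc(F)cc2)[n:3][n:9][c:5]1C`: N4-C7 and N9-C5 form, and no bond breaks outright.

As drawn, from left to right, this step is a 1,3-dipolar cycloaddition of an azide to an alkyne.

What are the two molecules? The azide `[N-:9]=[N+:3]=[N:4]c1ccc(F)cc1` carries a chain of three nitrogens on a benzene ring, with fluorine para to the chain. N4 is the nitrogen bonded to that ring, N3 is the middle nitrogen with a formal positive charge, and N9 is the terminal nitrogen with a formal negative charge. The alkyne `C[C:5]#[C:7]SC` has its triple bond between C7 and C5, and the two ends of that bond carry different groups.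

What sits on the reacting atoms? N4 bears the para-fluorophenyl group, and N9 has no neighbour but N3. C7 bears a methylthio group, attached through sulfur, and C5 bears a methyl group. Neither alkyne carbon carries a hydrogen.

Which atom meets which? As drawn, N4 pairs with C7, the carbon that bears sulfur, and N9 pairs with C5, the carbon that bears the methyl group. N3 takes no new partner and stays between N4 and N9.

What is new in the product? `CS[c:7]1[c:5](C)[n:9][n:3][n:4]1-c1ccc(F)cc1` holds a five-membered ring of three nitrogens and two carbons, a triazole, closed by the new bonds N4-C7 and N9-C5. C7-C5 and N3-N9 are now both bonds of that ring. N4 keeps its para-fluorophenyl group, C7 its methylthio group and C5 its methyl group, and the formal charges of the azide are gone.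

Both barriers are electronic energies in the gas phase, counted from the separated molecules, on geometries from B3LYP-D3(BJ)/def2-SVP.

-2.9 kcal/mol: by so much this step's barrier moves from M06-2X/def2-TZVP, 23.3 kcal/mol, to ωB97M-V/def2-TZVP, 20.4 kcal/mol.

For that change the class's median is -2.7 kcal/mol over 131 steps computed alike; eight of ten lie between -3.2 kcal/mol and -2.3 kcal/mol; this step lies inside that span.

The barrier at M06-2X/def2-TZVP with the class's median added came within 0.5 kcal/mol of the barrier at ωB97M-V/def2-TZVP in eight of ten or more of these steps: allow for as much on a next step of the class.

On this step itself 23.3 kcal/mol with the median added gives 20.6 kcal/mol, 0.2 kcal/mol from the 20.4 kcal/mol at ωB97M-V/def2-TZVP: within that allowance; with nothing added the two barriers lie 2.9 kcal/mol apart; this step is itself among the 131 steps counted.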